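A: Look at the left side of `COC[C@@H:1]1[CH2:5][C:6](c2ccccc2)=[N:4]1>>COC/[CH:1]=[N:4]/[C:6](c1ccccc1)=[CH2:5]`: C1 carries a methoxymethyl group and one hydrogen, C6 carries a phenyl group, C5 is a methylene carbon with no substituent, and N4 carries no substituent either.

B: What ring do those atoms make?

A: A ring of four atoms, three carbons and one nitrogen, with one double bond in it. That makes the reactant an azetine.

B: Where does the double bond sit?

A: Between C6 and N4, so the phenyl group stands on the carbon of an imine unit. C1 is joined to N4 and to C5 by single bonds, and C5 is joined to C6 by a single bond.

B: And the right side?

A: The ring is gone. C1 is joined to N4 by a double bond, N4 is joined to C6 by a single bond, and C6 is joined to C5 by a double bond. C5 is now a methylene end, and the product is an open-chain azadiene with the nitrogen inside the chain.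

B: Which ring bond is lost?

A: C1-C5 breaks, and no bond forms between atoms that were apart. The other three ring bonds stay in place, and their orders differ between the two sides.

B: What becomes of the stereocentre at C1?

A: On the left, C1 bears four different groups: hydrogen, methoxymethyl, C5 and N4. On the right it is a carbon of a double bond, so the stereocentre is gone. The product is drawn with the methoxymethyl group and C6 trans across N4-C1.

B: And the two substituents?

A: C1 keeps its methoxymethyl group and C6 keeps its phenyl group on both sides of the arrow.

B: How high is the barrier to this ring opening?

A: Each number in a solvent rests on single points at the gas-phase geometries, in electronic energy at B3LYP-D3(BJ)/def2-SVP, and is set against the gas phase; the barrier is counted from the minimum at the reactant end of the path; up to 0.5 kcal/mol counts as about the same. The calculation finds a barrier of 33.6 kcal/mol in the gas phase for the ring opening.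

B: In the conductor-like model acetonitrile lowers the barrier by 0.1 kcal/mol and toluene lowers it by 0.1 kcal/mol: both count as about the same as in the gas phase.

A: In SMD acetonitrile raises the barrier by 0.7 kcal/mol and toluene raises it by 0.8 kcal/mol.

B: The two continuum models part most for toluene: SMD gives a barrier 0.9 kcal/mol higher than the conductor-like model.

A: The charges are IAO charges.

B: The labelled atoms are C1, which carries the methoxymethyl group, the methylene carbon C5, C6, which carries the phenyl group, and the ring nitrogen N4; C1-C5 breaks, C5-C6 rises to a double bond, N4-C1 rises to a double bond, and C6-N4 drops to a single bond.

A: The labelled atoms bear about as much charge, whatever its sign, at the transition state as at the reactant end of the path.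

B: In every 100 steps computed alike whose labelled atoms bear about as much charge, signs aside, at the transition state, acetonitrile in the conductor-like model lowers the barrier in 48, raises it in 17 and leaves it about the same in 35: this step belongs to the 35 with about the same barrier; in SMD acetonitrile raises this step's barrier.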